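Here is the drawing the forecaster saw: `C[C:4](N)([C:7](=O)O)[C:8](C)(C)[OH:2]>>C[C:4](N)([OH:2])[C:8](C)(C)[C:7](=O)O`. The forecaster thought at once of a concerted double migration across the bond joining C4 and C8: the carboxyl carbon C7 would slide from C4 to C8, while the hydroxyl oxygen O2 would slide from C8 to C4. Check that against the drawing yourself. C4 carries a methyl group, the amino group and the carboxyl group, and C8 carries two methyl groups and the hydroxyl group. C4-C7 and C8-O2 break, while C8-C7 and C4-O2 form.

What should such an exchange cost? The forecaster reasoned that no leaving group was present and no ionic intermediate was written, so both migrating ends would have to slide at once. Four-centre exchanges of this kind should be symmetry-hindered, and they should demand partial rupture of strong carbon-carbon and carbon-oxygen bonds with only weak compensating overlap. The forecaster concluded that this poor trade would fix the height of the barrier.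

And the substituents? The amino group on C4 should donate into that carbon as the carboxyl group departs. The two methyl groups on C8 should stabilise positive character there as O2 leaves. The forecaster judged that both effects would trim the barrier somewhat.

What about the distances you would draw in the transition state? The forecaster thought the carboxyl group a poor migrating group, so it expected the forming carbon-carbon distance to be long. The forming carbon-oxygen bond should stay the shorter of the two. The forecaster judged the two ends of the path to be close in energy, so it expected the transition state to sit near the middle.

Now you can turn to the calculation, where the level is ωB97M-V/def2-TZVP//B3LYP-D3(BJ)/def2-SVP in the gas phase and the energies are given in electronic energy, unless something else is named; a barrier is counted from the minimum at the reactant end of the path. How high is the climb? Keeping the structures of the saddle point and of the minima on both sides as B3LYP-D3(BJ)/def2-SVP gave them, the barrier in electronic energy above the minimum at the reactant end of the path in the gas phase is 90.7 kcal/mol at B3LYP-D3(BJ)/def2-SVP, 97.3 kcal/mol at M06-2X/def2-TZVP and 94.6 kcal/mol at ωB97M-V/def2-TZVP. The blind forecast of 65.0 kcal/mol for the barrier in electronic energy above the minimum at the reactant end of the path at ωB97M-V/def2-TZVP//B3LYP-D3(BJ)/def2-SVP in the gas phase lies 29.6 kcal/mol under the calculated value. Between the two ends of the path, next comes a reaction energy of -1.1 kcal/mol in electronic energy between the minima at the two ends of the path at ωB97M-V/def2-TZVP//B3LYP-D3(BJ)/def2-SVP in the gas phase.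

Now sketch the saddle point for yourself. The reacting atoms form a ring of four atoms there. The motion that carries them across has a single imaginary frequency of 734i cm-1, and the path has a single stage.

How long are the forming bonds? Of this pair, the carbon-carbon one comes with C8-C7 measuring 2.28 Å at the transition state. The forecast of 2.20 Å for C8-C7 is 0.08 Å shorter than the calculated value and counts as a hit. The carbon-oxygen one comes with C4-O2 measuring 2.14 Å. The forecast of 2.00 Å for C4-O2 is 0.14 Å shorter than the calculated value and counts as a hit.

What of the two bonds that break? They start from C4-C7 measuring 1.53 Å at the reactant end of the path and C8-O2 measuring 1.41 Å. The same two bonds then show C4-C7 measuring 2.40 Å at the transition state and C8-O2 measuring 1.96 Å.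

How is the motion shared out among the four? Of the stretching of the four forming and breaking bonds in the imaginary mode, C8-O2 makes up 36%, and of the stretching of the four forming and breaking bonds in the imaginary mode, C8-C7 makes up 35%. For the remaining pair, of the stretching of the four forming and breaking bonds in the imaginary mode, C4-C7 makes up 16%, and of the stretching of the four forming and breaking bonds in the imaginary mode, C4-O2 makes up 14%.

Next come the bond orders, and bond orders are Wiberg bond orders in the IAO basis and charges are IAO charges, at B3LYP-D3(BJ)/def2-SVP. Compare the forming pair: the bond order of C4-O2 at the transition state, 0.19, is smaller than that of C8-C7, 0.27. Compare the breaking pair as well: the bond order of C4-C7 at the transition state, 0.13, is smaller than that of C8-O2, 0.35.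

Put those on a common scale and ask how far each bond has travelled. C8-C7 has made 28% of its change in bond order at the transition state, and C4-O2 has made 18% of its change in bond order. C4-C7 has made 86% of its change in bond order, and C8-O2 has made 66% of its change in bond order. The calculation also yields a synchronicity of 0.64 at the transition state. The four forming and breaking bonds have made 50% of their change in bond order on average at the transition state. The blind forecast that the transition state would be central holds: the saddle point is central.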